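How far along its path does the saddle point of this step lie, and does the step stand with the others of its class?

Let us begin at the reactant end of the path, where no bond has started to change and the two molecules stand apart. The reaction as drawn is `COC(=O)[C:1]#[N+:6][S-:7].CC(=O)O[C:9]1=[CH:5]CCC1>>COC(=O)[C:1]1=[N:6][S:7][C@@H:5]2CCC[C@:9]12OC(C)=O`. Look at the left side. The first molecule holds a chain of C1, N6 and S7: C1 is triply bonded to N6, and N6 is singly bonded to S7. N6 carries a formal plus charge and S7 a formal minus charge. The second molecule is a cyclopentene, a five-membered ring of carbon atoms with one double bond, C9-C5.

As drawn, from left to right, this step is a 1,3-dipolar cycloaddition of a nitrile sulfide to an alkene.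

Now take the step bond by bond, reading the two sides of the arrow. Two bonds form: C1-C9 is a new bond between the carbon of the chain and the ring carbon C9, and S7-C5 is a new bond between the sulfur end of the chain and the ring carbon C5. Nothing is marked as breaking. C9-C5 drops to a single bond. C1-N6 is drawn as a triple bond on the left and as a double bond on the right. The link between nitrogen and sulfur is drawn single on both sides, and the product shows neither of the two formal charges.

Next, see what stands at the reacting atoms. C1 carries a methyl ester group, attached through the carbonyl carbon. C9 carries an acetoxy group, attached through its oxygen, and it is also bonded to a methylene group of the ring. C5 carries one hydrogen and is bonded to the methylene at the other side of the double bond. Three methylene groups complete the ring of the second molecule.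

On the right side stands one molecule with two five-membered rings that share one bond. One ring is the old carbocycle; the other is the new ring that holds nitrogen and sulfur. In the product, the acetoxy group stays on C9, next to C1 with its ester group, and C5 now holds S7 and its hydrogen. C5 and C9 are both drawn as stereocentres.

A bond's progress is the share made of its change in Wiberg bond order from end to end of the path; the energies, electronic, in the gas phase, at B3LYP-D3(BJ)/def2-SVP, count from the complex of the two partners. The barrier comes to 13.9 kcal/mol, the reaction energy to -35.5 kcal/mol. The saddle point has C1-C9 at 2.27 Å (bond order 0.28) and S7-C5 at 2.69 Å (bond order 0.28). On the mean the two forming bonds have come 29% of their way at the saddle point; the 410 steps of its class computed alike show a median of 27%, eight of ten between 22% and 32%: this step lies inside that span. Cut in two at their median reaction energy, -33.6 kcal/mol, these steps part so: the more downhill half has its saddle points at a median of 26%, the other half at 29%: in this class the bonds have come less far at the saddle points of the more downhill steps; this step is of the more downhill half. Beside two other classes computed alike, from the most downhill on, each with its median reaction energy and the median of how far the bonds have come at its saddle points: this step's class, 410 steps: -33.6 kcal/mol, 27%; a [2+2] cycloaddition of two ketenes to a cyclobutane-1,3-dione, 68 steps: -27.8 kcal/mol, 39%; a loss of dihydrogen from a cyclohexa-1,4-diene to an arene, 45 steps: -3.4 kcal/mol, 47%. Eight of ten or more of the steps of this step's class keep within 5 points of its median; allow for as much on a next step of the class; less far the more downhill that next step is. On the same geometries the more reliable ωB97M-V/def2-TZVP gives this step a reaction energy of -49.6 kcal/mol. At ωB97M-V/def2-TZVP the median reaction energy for this step's class would be about -44 kcal/mol in place of -33.6 kcal/mol.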